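Notes for later, one pair of reactions. The 4-pyridyl member is `CO[B:3](OC)[C@H:9]1[CH:8]=[CH:4][CH:5]=[C:1]1c1ccncc1>>CO[B:3](OC)[C:1]1(c2ccncc2)[CH:9]=[CH:8][CH:4]=[CH:5]1`, and the bromo member is `CO[B:3](OC)[C@@H:9]1[CH:8]=[CH:4][CH:5]=[C:1]1Br>>CO[B:3](OC)[C:1]1(Br)[CH:9]=[CH:8][CH:4]=[CH:5]1`.

The two reactions shown share their class: either one, taken from left to right as drawn, is a [1,5]-sigmatropic shift of a boryl group around a cyclopentadiene ring.

The skeleton is the same in both: a five-membered all-carbon ring that carries a dimethoxyboryl group on one carbon and one other group on another carbon. Left-hand side, in both members: the ring runs C1, C9, C8, C4, C5 and back to C1, with B3 and a hydrogen on C9. C9 is the saturated ring carbon here. Right-hand side: C1 is the saturated ring carbon, and C9 keeps its hydrogen. The right-hand side has the B3-C1 bond, and the B3-C9 bond is gone. In the ring, C9-C8 rises to a double bond, and so does C5-C4; C1-C5 drops to a single bond, and so does C4-C8.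

The one changed group is the substituent on C1: in the 4-pyridyl member a pyridine ring joined through the carbon opposite its nitrogen, in the bromo member a bromine atom. It stands directly on C1 on both sides, an atom whose bonds change. On the left, C1 is next to C9, the carbon holding B3; on the right, C1 holds B3 itself.

Only the kind of energy changes; level and medium stay B3LYP-D3(BJ)/def2-SVP and the gas phase; which member has the lower, that is the more negative, reaction energy is said only for differences above 1.0 kcal/mol; one definition serves both members: right-hand side less left-hand side, taken between the reactant and the product, each at its lowest located minimum; structures are not part of the comparison: reactants and products are those of B3LYP-D3(BJ)/def2-SVP, and so are the harmonic frequencies; in the free energies the temperature is 298.15 K and each molecule is an ideal gas at 1 atm.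

The reaction energies in electronic energy are 11.2 kcal/mol (the 4-pyridyl member) and 1.8 kcal/mol (the bromo member): the bromo member is lower in reaction energy by 9.4 kcal/mol.

In free energy the reaction energy of the 4-pyridyl member is 10.8 kcal/mol and that of the bromo member 2.3 kcal/mol: the bromo member is lower in reaction energy by 8.5 kcal/mol.

The difference, the bromo member's reaction energy less the 4-pyridyl member's, is what a formal exchange would cost or give: the bromo member's reaction forwards together with the 4-pyridyl member's backwards.

The step from electronic energy to free energy changes the reaction energy of the 4-pyridyl member by -0.4 kcal/mol and that of the bromo member by +0.5 kcal/mol: the difference goes from -9.4 kcal/mol to -8.5 kcal/mol, a change of 0.9 kcal/mol.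

For 65 pairs from 50 reactions of the class, one reaction energy shifts by 0.3 kcal/mol and a pair's difference by 0.3 kcal/mol (median sizes); in eight pairs out of ten the difference changes by 0.7 kcal/mol at most; for the 47 pairs that can be ranked in electronic energy, the ranking in free energy is the same in 42, reversed in none and too close to call in 5; that count includes this pair.

For a pair of the class that was not counted, take the difference in free energy to be its value in electronic energy: within 0.7 kcal/mol of that value eight times out of ten; in 42 of the 47 ranked pairs the lower member stays the same; in this class one reaction energy alone shifts no more than a difference changes: 0.3 kcal/mol against 0.3 kcal/mol in the median; the accuracy of the harmonic treatment is not what these counts test.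

This pair: a change of 0.9 kcal/mol in the difference, outside the 0.7 kcal/mol that covers eight pairs in ten; the bromo member stays the lower member, in electronic energy and in free energy.

How often such an estimate holds was counted on some computed cases of the class; for further cases it may hold less often.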